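`N[C@@H:8]1[C:7](=O)[O:9][CH2:6]1`

Look at what sits on the reacting atoms in this drawing: an amino group and one hydrogen on C8, a carbonyl oxygen on C7, two hydrogens on C6, with O9 as the ring oxygen between C7 and C6: `N[C@@H:8]1[C:7](=O)[O:9][CH2:6]1>>N[CH:8]=[CH2:6].O=[C:7]=[O:9]`. In this step a carbon-carbon bond breaks, a carbon-oxygen bond breaks, a carbon-carbon single bond becomes a double bond and a carbon-oxygen single bond becomes a double bond; the steps of its class, steps that start from one molecule, taken from two public data sets and computed anew, all share this pattern of bonds between the same elements. The class takes in which changing bonds share an atom and leaves out all else in a structure; in size the members go up to 9 non-hydrogen atoms. What is the reactant, then? You are looking at a lactone, a cyclic ester whose ring has four atoms, and its amino group stands on the carbon next to the carbonyl carbon. C8 is a stereocentre as drawn. Which bonds must change? C8-C7 breaks and C6-O9 breaks, so the ring is lost and one molecule gives two. At the saddle point the reacting atoms form a ring of four atoms. And what is new in the products? C8-C6 rises to a double bond, and vinylamine leaves with C8 no longer a stereocentre; O9-C7 rises to a double bond, and C7 now bears two oxygens, each doubly bound, as carbon dioxide. B3LYP-D3(BJ)/def2-SVP, gas phase, for energies, geometries and harmonic frequencies alike; in this class one molecule passes through the saddle point, and both barriers count from the minimum at the reactant end of the path. A barrier with zero-point energy is the electronic barrier plus the change in the energy that vibrations retain at absolute zero. This step's barrier: 41.1 kcal/mol in electronic energy, 38.3 kcal/mol with zero-point energy; the correction is -2.8 kcal/mol. 90 steps of the class are counted: their median correction is -3.1 kcal/mol, and four of five run from -4.0 kcal/mol to -2.4 kcal/mol; this step's correction lies inside that range. Taking 3.1 kcal/mol off the electronic barrier of each of these steps gave the one with zero-point energy to within 0.9 kcal/mol in at least four cases in five: the margin to keep. For this step the median correction gives 38.0 kcal/mol, the computed barrier 38.3 kcal/mol: a gap of 0.3 kcal/mol, inside the margin.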